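I begin at the reactant end of the path, with the two molecules as drawn. The whole reaction is `CC(=O)[CH:5]=[N+:6]=[N-:8].CCOC(=O)C[C:4]#[CH:9]>>CCOC(=O)C[C:4]1=[CH:9][N:8]=[N:6][C@H:5]1C(C)=O`. I take the left side atom by atom. C5 bears one hydrogen and the acetyl group. C5 is double-bonded to N6. N6 carries the formal plus charge and is double-bonded to N8. N8 is the terminal nitrogen and carries the formal minus charge. Now the other molecule. C4 and C9 share a triple bond. C9 is the terminal carbon and bears one hydrogen. C4 bears a methylene group, and that methylene leads on to the ethyl ester group.

The step drawn here, read from left to right, is a 1,3-dipolar cycloaddition of a diazo compound to an alkyne.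

Now the right side. C5-C4 forms. N8-C9 forms. Two new bonds, then. The ring as drawn holds five atoms: C4, C9, N8, N6 and C5. C5-N6 drops to a single bond. C4-C9 is triple on the left and double on the right. N6-N8 is drawn double on both sides. C5 keeps its acetyl group and C4 keeps its methylene group.

That settles the structures. I want numbers now, and I fix their terms. What follows is electronic energy at B3LYP-D3(BJ)/def2-SVP in the gas phase wherever nothing else is named, with each barrier counted from the complex of the two partners. Bond orders are Wiberg bond orders in the IAO basis and charges are IAO charges.

I go to the two pairs that must join: C5 with C4, and N8 with C9. 3% into the stretch of the path in which the bonds change, the electronic energy at B3LYP-D3(BJ)/def2-SVP in the gas phase stands at 12.3 kcal/mol above the complex of the two partners; C5-C4 is 2.60 Å long (bond order 0.06), N8-C9 is 2.51 Å long (0.07).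

How high is the climb? The calculation finds a barrier of 21.6 kcal/mol at B3LYP-D3(BJ)/def2-SVP in the gas phase, in electronic energy, above the complex of the two partners. Right beside it stands a barrier of 24.1 kcal/mol at ωB97M-V/def2-TZVP//B3LYP-D3(BJ)/def2-SVP in the gas phase, in electronic energy, above the complex of the two partners.

Where does the transition state lie on the way? 34% of the stretch of the path in which the bonds change lies before the transition state.

How far along are the bond changes at that point? Judged by how far the bond changes have come at the transition state, 28% on average (under 40% early, over 60% late), the transition state is early; the per cent of the stretch says where it lies on the way, which is another measure. I note the shape of the whole path as well: the path runs in one stage.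

Next I look at C5-C4 and N8-C9 once more. 73% into the stretch of the path in which the bonds change, the electronic energy at B3LYP-D3(BJ)/def2-SVP in the gas phase stands at 6.5 kcal/mol below the complex of the two partners; C5-C4 is 1.77 Å long (bond order 0.82), N8-C9 is 1.82 Å long (0.81).

At 73% of that stretch the path is not yet at its end: the energy there lies 34.7 kcal/mol above the minimum at the product end of the path. For the step as a whole, the calculation gives a -41.2 kcal/mol reaction energy at B3LYP-D3(BJ)/def2-SVP in the gas phase, in electronic energy, between the minima at the two ends of the path.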